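What does this molecule do in this step, and how high is the barrier it has to pass?

Read the groups off the drawing, `C[C:9](=O)[O:3][CH:4](C)[NH2:6]>>C[CH:4]=[O:3].C[C:9](=O)[NH2:6]`: an acetyl group sits on O3, and C4 carries O3, an amino group, a methyl group and one hydrogen. The class of this step gathers steps that start from one molecule, drawn from two public data sets and recomputed alike, in each of which, as here, a carbon-nitrogen bond forms, a carbon-nitrogen bond breaks, a carbon-oxygen bond breaks and a carbon-oxygen single bond becomes a double bond. The class takes in which changing bonds share an atom and leaves out all else in a structure; in size the members go up to 10 non-hydrogen atoms.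

The reactant, `C[C:9](=O)[O:3][CH:4](C)[NH2:6]`, is a single molecule, an acetate ester with the amino group on its alkoxy carbon. C9 is the carbonyl carbon of the acetyl group, with a methyl group beside it, and O3 is the oxygen that links C9 to C4. N6 is a primary amino nitrogen with two hydrogens, and its one bond to a heavier atom goes to C4. In the step, N6 moves from C4 to C9: C9-N6 forms and C4-N6 breaks. O3 parts from C9 as C9-O3 breaks, and C4-O3 rises to a double bond. At the saddle point C9, O3, C4 and N6 form a ring of four atoms. The products are two molecules: the new carbonyl group at C4 gives acetaldehyde, `CC=O`, and the new bond from C9 to N6 gives acetamide, `CC(N)=O`.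

Electronic energies in the gas phase, barriers from the minimum at the reactant end of the path; both levels on geometries from B3LYP-D3(BJ)/def2-SVP. 48.6 kcal/mol at B3LYP/def2-SVP, 47.2 kcal/mol at B3LYP-D3(BJ)/def2-SVP: this step's barrier moves by -1.4 kcal/mol between the two. Its class, 128 steps computed alike, has a median of -0.9 kcal/mol for that change, with eight of ten from -2.0 kcal/mol to -0.4 kcal/mol: this step lies inside that span. The class's median move, -0.9 kcal/mol, is smaller than the allowance, so it is the allowance that counts; for a next step of this class computed alike, add the class's median to its barrier at B3LYP/def2-SVP and allow 1.1 kcal/mol either way for the barrier at B3LYP-D3(BJ)/def2-SVP: eight of ten or more of the counted steps lay inside. Taken as it is, this step's barrier at B3LYP/def2-SVP misses the one at B3LYP-D3(BJ)/def2-SVP by 1.4 kcal/mol; with the median added the sum reads 47.7 kcal/mol and misses by 0.5 kcal/mol: within the allowance. The 128 steps counted include this step.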